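`CO[C:8]1=[C:9](OC)[C@H:4](c2ccco2)[C:3]1=O`

Notes to self on a small ketone ring. Start with the groups. The reactant has a four-membered carbon ring holding a ketone, and C3 is the carbonyl carbon. Its neighbour C4 carries one hydrogen and a furan ring, and its other neighbour C8 carries a methoxy group. C9 completes the ring between C8 and C4 and carries the second methoxy group, and C8 and C9 share the ring's double bond.

The reaction as drawn: `CO[C:8]1=[C:9](OC)[C@H:4](c2ccco2)[C:3]1=O>>CO[C:8](/[C:9](OC)=[CH:4]/c1ccco1)=[C:3]=O`.

Go through the two sides atom by atom. The furan ring and both methoxy groups look the same left and right, and the oxygen stays on C3, so everything of interest sits in the four ring carbons. On the right, C3 and C4 have no bond between them, and the ring is open: C3-C4 breaks. C3 now has two neighbours, the oxygen and C8, with a double bond to each. That unit is a ketene, and C3-C8 rises to a double bond. C4 began as a saturated ring carbon with four different groups on it, a stereocentre as drawn. On the right it has three neighbours and is an alkene carbon, with its hydrogen and the furan ring still attached: C9-C4 rises to a double bond. C8-C9 drops to a single bond. Bookkeeping for the step: one bond breaks, no new pair of atoms is joined, and three bonds change order. The open chain runs from the ketene through C8 and C9 to C4 and on into the furan ring, with a methoxy group on each of C8 and C9.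

Each number in a solvent rests on single points at the gas-phase geometries, in electronic energy at B3LYP-D3(BJ)/def2-SVP, and is set against the gas phase; the barrier is counted from the minimum at the reactant end of the path; up to 0.5 kcal/mol counts as about the same.

For this ring opening the calculation finds a barrier of 20.3 kcal/mol in the gas phase.

The conductor-like model raises the barrier by 1.1 kcal/mol in acetonitrile and raises it by 0.6 kcal/mol in toluene.

SMD raises the barrier by 1.5 kcal/mol in acetonitrile and raises it by 1.2 kcal/mol in toluene.

For toluene SMD leaves the barrier 0.6 kcal/mol above the conductor-like model's, the larger of the two gaps between the models.

Charges are IAO charges.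

The labelled atoms are the ring carbons as drawn, with C3 the carbonyl carbon, C4 the carbon bearing the hydrogen and the furan ring, and C8 and C9 the alkene carbons bearing the methoxy groups; C3-C4 breaks, C3-C8 and C9-C4 each rise to a double bond, and C8-C9 drops to a single bond.

The labelled atoms bear about as much charge, whatever its sign, at the transition state as at the reactant end of the path.

Take 100 steps computed alike whose labelled atoms bear about as much charge, signs aside, at the transition state: acetonitrile in the conductor-like model lowers the barrier in 48 of them, leaves it about the same in 35 and raises it in 17; this step is among the 17 with the higher barrier; in SMD acetonitrile raises this step's barrier.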